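The chloro member: `C[C@H:6]1[CH:5]=[C:7](Cl)[CH2:8][C:4](=O)[O:1]1>>C/[CH:6]=[CH:5]\[C:7](Cl)=[CH2:8].O=[C:4]=[O:1]`. The 3,5-difluorophenyl member: `C[C@H:6]1[CH:5]=[C:7](c2cc(F)cc(F)c2)[CH2:8][C:4](=O)[O:1]1>>C/[CH:6]=[CH:5]\[C:7](c1cc(F)cc(F)c1)=[CH2:8].O=[C:4]=[O:1]`. One class holds both reactions shown: taken from left to right as drawn, either one is a retro-hetero-Diels-Alder loss of carbon dioxide from a 3,6-dihydro-2-pyranone to a diene.

One swap separates the two: the chloro member has a chlorine atom on C7, and the 3,5-difluorophenyl member has a 3,5-difluorophenyl ring there, joined through one of its ring carbons. The atom labels and the bond changes go for both members. The left-hand side is one molecule, built on a six-membered ring. Going round it: O1, C4, C8, C7, C5, C6, and back to O1. C4 is the carbonyl carbon, C8 is a methylene, C6 bears the methyl group, and C7-C5 is the double bond of the ring. The right-hand side is two molecules: carbon dioxide, which holds C4, O1 and the carbonyl oxygen, and an open-chain diene running C6, C5, C7, C8. Two bonds are gone: C8-C4 and C6-O1. C8-C7, C5-C6 and O1-C4 are single on the left and double on the right, and C7-C5 is double on the left and single on the right. On the left the changed group sits on C7, itself an end of C7-C5 and of C8-C7, and next to C8, an end of the broken C8-C4. C4 and C6 lie two bonds from C7, and O1 lies three. On the right the group sits on C7, an inner carbon of the diene, bonded to C5 by the single bond and to C8 by a double bond.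

Two reaction energies within 1.0 kcal/mol of each other are too close to call; otherwise the more negative one is named as the lower; one definition serves both members: right-hand side less left-hand side, taken between the separate, relaxed molecules of the two sides; the reaction energies compared come from the single level B3LYP-D3(BJ)/def2-SVP, for the gas phase; the structures of reactants and products were optimised once, at B3LYP-D3(BJ)/def2-SVP, and their harmonic frequencies come from that level too; in the free energies the temperature is 298.15 K and each molecule is an ideal gas at 1 atm; two product molecules have more free motion than the one reactant had, and only the free energy counts that gain of entropy. In electronic energy, 5.8 kcal/mol is computed as the reaction energy of the chloro member, 6.5 kcal/mol as that of the 3,5-difluorophenyl member; the two differ by 0.7 kcal/mol: too close to call. Taken in free energy, the reaction energy is -9.3 kcal/mol in the chloro member's case and -8.0 kcal/mol in the 3,5-difluorophenyl member's, so that the chloro member lies 1.3 kcal/mol lower. The difference, the 3,5-difluorophenyl member's reaction energy less the chloro member's, is what a formal exchange would cost or give: the 3,5-difluorophenyl member's reaction forwards together with the chloro member's backwards. From electronic energy to free energy, -15.1 kcal/mol is the shift of the chloro member's reaction energy and -14.5 kcal/mol that of the 3,5-difluorophenyl member's; the difference was +0.7 kcal/mol and becomes +1.3 kcal/mol: a change of 0.6 kcal/mol. In this class, where 300 pairs of 247 reactions are counted, this change of the kind of energy shifts a reaction energy by 14.4 kcal/mol and the difference within a pair by 0.5 kcal/mol, median sizes; in eight pairs out of ten the difference changes by at most 1.2 kcal/mol; for the 215 pairs that can be ranked in electronic energy, the ranking in free energy is the same in 176, reversed in 1 and too close to call in 38; the pairs counted for the class include this pair. If a further pair from the class is to be judged, the difference in free energy can be put equal to the one in electronic energy, a rule that is off by 1.2 kcal/mol or less eight times out of ten; of the 215 ranked pairs the ranking survives in 176; single reaction energies are shifted at least twice as much, 14.4 kcal/mol against 0.5 kcal/mol in the median; agreement between the two settings is counted; the accuracy of the harmonic treatment is a separate matter. The rule, applied to this pair, misses by 0.6 kcal/mol, within the 1.2 kcal/mol allowed; and a ranking is possible in free energy (the chloro member lower) but not in electronic energy.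

How often such an estimate holds was counted on some computed cases of the class; for further cases it may hold less often.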